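`C#[C:8][CH:6](C(N)[C:9](O)=[O:5])[OH:7]`

In the reactant, C6 carries a hydroxyl group through O7, an ethynyl group through C8 and one hydrogen, and its fourth neighbour is the carbon that bears the amino group. That amine-bearing carbon is also bonded to C9, the carbon of a carboxylic acid group, whose doubly bonded oxygen is O5. The hydroxyl hydrogen on O7 is H7.

The step as drawn is `C#[C:8][CH:6](C(N)[C:9](O)=[O:5])[OH:7]>>C#[C:8][C:9](O)(C(N)[CH:6]=[O:7])[OH:5]`. In the product, C9 carries the ethynyl group and two hydroxyl groups, one of them through O5, and C6 has become an aldehyde carbon with O7 as its oxygen. The amine-bearing carbon remains the link between C6 and C9.

Two bonds form, C9-C8 and O5-H7, and two break, C6-C8 and O7-H7. C6-O7 rises to a double bond and C9-O5 drops to a single bond. The ethynyl group and H7 both change their place in the same step, and the reacting atoms H7, O7, C6, C8, C9 and O5 form a ring of six atoms at the transition state. The structures alone leave the height of the barrier and the timing of these changes open.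

Unless something else is named, an energy here is an electronic energy at B3LYP-D3(BJ)/def2-SVP in the gas phase, and a barrier is counted from the minimum at the reactant end of the path. In the same way, the bond orders are of Wiberg's kind, in the IAO basis.

The atoms to watch on the way are C8 and H7. At 27% of the stretch of the path in which the bonds change the electronic energy at B3LYP-D3(BJ)/def2-SVP in the gas phase is 43.2 kcal/mol above the minimum at the reactant end of the path, with C9-C8 at 2.40 Å (bond order 0.06), O5-H7 at 1.55 Å (0.16), C6-C8 at 1.94 Å (0.71), O7-H7 at 1.00 Å (0.70).

Where on this stretch does the transition state lie? The transition state comes at 49% of the stretch of the path in which the bonds change. How high does it stand? The climb comes out as a 63.1 kcal/mol barrier in electronic energy above the minimum at the reactant end of the path at B3LYP-D3(BJ)/def2-SVP in the gas phase. Beside it stands a 66.5 kcal/mol barrier in electronic energy above the minimum at the reactant end of the path at ωB97M-V/def2-TZVP//B3LYP-D3(BJ)/def2-SVP in the gas phase.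

How far have the four forming and breaking bonds come at that saddle point? The four forming and breaking bonds have made 59% of their change in bond order at the transition state, on average: by that measure (under 40% early, over 60% late) it is central; where it lies on the way, in per cent of the stretch, is another measure. Which of the two new bonds has come further there? O5-H7 is further along than C9-C8 at the transition state.

Does H7 leave O7 and reach O5 as a pair of changes, or one after the other? Along the path O7-H7 and O5-H7 change together. In the calculation, O7-H7 reaches half of its change at 43% of the stretch of the path in which the bonds change, and O5-H7 reaches half of its change at 43% of that stretch. And what of the two bonds at C8? C6-C8 reaches half of its change at 40% of that stretch, and C9-C8 reaches half of its change at 63% of that stretch. Along the path the bonds change in one stage.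

The atoms to look at next are C9 and O5. At 99% of the stretch of the path in which the bonds change the electronic energy at B3LYP-D3(BJ)/def2-SVP in the gas phase is 31.2 kcal/mol above the minimum at the reactant end of the path, with C9-C8 at 1.63 Å (bond order 0.89), O5-H7 at 0.98 Å (0.76), C6-C8 at 2.53 Å (0.03), O7-H7 at 1.74 Å (0.10). The point at 99% of that stretch is not the path's end: its energy stands 12.7 kcal/mol above the minimum at the product end of the path. The step has an 18.5 kcal/mol reaction energy in electronic energy between the minima at the two ends of the path at B3LYP-D3(BJ)/def2-SVP in the gas phase.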